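The bonds to be made in `CC1(C)[CH:9]=[CH:6][CH:2]=[CH:8]1.C1CC1[C:3](C1CC1)=[S:1]>>CC1(C)[C@H:9]2[CH:6]=[CH:2][C@@H:8]1[S:1][C:3]2(C1CC1)C1CC1` are C9-C3 and C8-S1, and no pair of atoms bonded on the left stands unbonded on the right.

As drawn, from left to right, this step is a hetero-Diels-Alder reaction of a diene with a thiocarbonyl compound.

The diene is `CC1(C)[CH:9]=[CH:6][CH:2]=[CH:8]1`, a five-membered carbon ring with two double bonds, C9-C6 and C2-C8, joined through C6-C2. The fifth ring atom is a saturated carbon with two methyl groups, and it links the diene termini C9 and C8, each of which carries one hydrogen. The thiocarbonyl compound is `[S:1]=[C:3](C1CC1)C1CC1`, in which C3 is double-bonded to S1 and carries two cyclopropyl groups, while S1 has no other substituent. On the product side, C9-C6 drops to a single bond, C2-C8 drops to a single bond, and C3-S1 drops to a single bond. C6-C2 rises to a double bond. The two molecules of the left side appear as one bicyclic molecule, `CC1(C)[C@@H:8]2[CH:2]=[CH:6][C@H:9]1[C:3](C1CC1)(C1CC1)[S:1]2`. Its new six-membered ring runs through C9, C6, C2, C8, S1 and C3, and the carbon with the two methyl groups spans C9 and C8 as a one-atom bridge. C9 and C8 are the bridgehead atoms, and the product as drawn assigns a defined configuration to both. C3 is now a saturated ring carbon, and S1 is a ring sulfur with two single bonds.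

The class is one in which two molecules become one; the two reaction energies told here are taken between the separate, relaxed molecules of the two sides, as the product side's energy less the reactant side's; the geometries, the harmonic frequencies and the energies all come from one level, B3LYP-D3(BJ)/def2-SVP in the gas phase. In electronic energy the reaction energy is -15.1 kcal/mol, with zero-point energy -11.7 kcal/mol: this step's correction comes to +3.4 kcal/mol. Every vibration keeps some energy even at absolute zero, its zero-point energy, and the correction is the change of that energy; where two molecules join, part of their translation and rotation turns into new vibrations, which add to the product side's zero-point energy. Across all classes, over 30,156 computed steps in which two molecules become one (none larger than 28 non-hydrogen atoms), the median of the corrections is +4.5 kcal/mol and four in five fall between +3.4 kcal/mol and +5.6 kcal/mol; for a similar step of a class not counted here the rule by the count of molecules says: add 4.5 kcal/mol to its electronic reaction energy; margin 1.1 kcal/mol. That margin comes from the classes counted, most of them cycloadditions, and holds less often outside them. Taken by itself, this class has 160 counted steps with a median correction of +3.9 kcal/mol, and +3.1 kcal/mol to +4.7 kcal/mol holds four in five; this step lies inside that range. The class's own rule puts the reaction energy with zero-point energy of a further step of the class at its electronic reaction energy plus 3.9 kcal/mol, margin 0.8 kcal/mol (how far that range reaches from its median: at least four in five of the counted steps stay within that margin); neither margin says how accurate a reaction energy is at this level: each measures the spread of the correction. The rule by the count of molecules, worked on this step, gives -10.6 kcal/mol where the calculation has -11.7 kcal/mol: 1.1 kcal/mol apart, inside that rule's margin of 1.1 kcal/mol. By the class's rule the estimate is -15.1 kcal/mol plus 3.9 kcal/mol, or -11.2 kcal/mol: a gap of 0.5 kcal/mol to the computed -11.7 kcal/mol, inside that rule's margin of 0.8 kcal/mol; on this step the class's rule is the closer of the two.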